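`COC(=O)[C:5](S(C)(=O)=O)=[N+:7]=[N-:4].FC(F)(F)C[C:3]#[CH:8]>>COC(=O)[C@:5]1(S(C)(=O)=O)[N:7]=[N:4][CH:8]=[C:3]1CC(F)(F)F`

`COC(=O)[C:5](S(C)(=O)=O)=[N+:7]=[N-:4].FC[C:3]#[CH:8]>>COC(=O)[C@@:5]1(S(C)(=O)=O)[N:7]=[N:4][CH:8]=[C:3]1CF`

Taken from left to right as drawn, the one reaction is a 1,3-dipolar cycloaddition of a diazo compound to an alkyne and so is the other.

Both left-hand sides hold the same diazo compound, `COC(=O)[C:5](S(C)(=O)=O)=[N+:7]=[N-:4]`. Its C5 carries a methyl ester group and a methylsulfonyl group and is double-bonded to N7, which bears a positive formal charge; N7 is double-bonded to the terminal N4, which bears a negative one. Beside it stands a terminal alkyne: `FC(F)(F)C[C:3]#[CH:8]` in the trifluoromethyl member, `FC[C:3]#[CH:8]` in the fluoro member. In each alkyne, C3 and C8 share a triple bond, C8 carries a hydrogen atom and C3 carries a methylene group.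

The right-hand side of each reaction is one molecule, `COC(=O)[C@:5]1(S(C)(=O)=O)[N:7]=[N:4][CH:8]=[C:3]1CC(F)(F)F` in the trifluoromethyl member and `COC(=O)[C@@:5]1(S(C)(=O)=O)[N:7]=[N:4][CH:8]=[C:3]1CF` in the fluoro member, with a five-membered ring of C5, N7, N4, C8 and C3. Two bonds are new on the right-hand side: C5-C3 and N4-C8. No pair of atoms bonded on the left-hand side is unbonded on the right-hand side. C5-N7 drops to a single bond, and C3-C8, a triple bond on the left-hand side, is a double bond on the right-hand side. The formal charges on N7 and N4 are gone.

The one group that is changed is the substituent on the methylene carbon: a trifluoromethyl group in the trifluoromethyl member, a fluorine atom in the fluoro member. On both sides the methylene carbon stands between the changed group and C3, an atom whose bonds change.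

Both reaction energies are defined alike: the difference between the separate, relaxed molecules of the two sides, with the left-hand side subtracted; the structures of reactants and products were optimised once, in the gas phase, and both media use them; reaction energies are ranked with their signs, the more negative being the lower, and not ranked at 1.0 kcal/mol or less apart; the reaction energies compared are electronic ones, from the single level B3LYP-D3(BJ)/def2-SVP.

In the gas phase the trifluoromethyl member shows a reaction energy of -53.5 kcal/mol, the fluoro member one of -54.5 kcal/mol: a difference of 1.0 kcal/mol, too close to call.

In a conductor-like polarizable continuum model of toluene, -52.0 kcal/mol is computed as the reaction energy of the trifluoromethyl member, -53.1 kcal/mol as that of the fluoro member, so that the fluoro member lies 1.1 kcal/mol lower.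

On paper, the fluoro member's reaction forwards and the trifluoromethyl member's backwards add up to an exchange, whose energy is the fluoro member's reaction energy less the trifluoromethyl member's.

Between the gas phase and the conductor-like model of toluene the shifts in reaction energy are +1.5 kcal/mol for the trifluoromethyl member, +1.4 kcal/mol for the fluoro member: the difference goes from -1.0 kcal/mol to -1.1 kcal/mol, a change of 0.1 kcal/mol.

The count for this class covers 329 pairs built from 315 reactions: the median shift of a reaction energy is 0.5 kcal/mol in size, the median change of a difference 0.3 kcal/mol; eight in ten differences change by 0.8 kcal/mol or less; ranking is possible in the gas phase for 261 pairs: in the conductor-like model of toluene the ranking comes out the same in 241, opposite in none, too close to call in 20; this pair was itself counted.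

Looking ahead to the next pair of this class, estimate the difference in the conductor-like model of toluene by the one in the gas phase; eight times out of ten the two lie within 0.8 kcal/mol; in 241 of the 261 ranked pairs the lower member stays the same; single reaction energies are shifted more, but less than twice as much: 0.5 kcal/mol against 0.3 kcal/mol in the median; the accuracy of the continuum model is not what these counts test.

This pair's own difference changes by 0.1 kcal/mol between the two settings, within the rule's 0.8 kcal/mol; and a ranking is possible in the conductor-like model of toluene (the fluoro member lower) but not in the gas phase.

How often such an estimate holds was counted on some computed cases of the class; for further cases it may hold less often.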